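Look at what sits on the reacting atoms in `C[C:1](O[N:4]=[CH2:9])=[C:5](C)[CH3:6]>>C[C:1]1([C:5](C)=[CH2:6])O[NH:4][CH2:9]1`. C1 carries a methyl group and the oxygen atom, and a double bond joins it to C5. C5 carries two methyl groups, and one of them, C6, holds H6. The oxygen on C1 is bonded to N4, and N4 is doubly bonded to C9, a methylene end. What must change? C1-C9 forms, N4-H6 forms and C6-H6 breaks. C1-C5 drops to a single bond, C6-C5 rises to a double bond and C9-N4 drops to a single bond. You can count six atoms in the ring of the transition state: H6, C6, C5, C1, C9 and N4. The product holds a four-membered ring of two carbons, one nitrogen and one oxygen.

What would you expect from these structures? The forecaster reasoned that closing so small a ring through one oxygen would be costly. It expected a product high in energy, and it concluded that the transition state would resemble that product and lie late. The barrier should carry the same cost. The forecaster expected C1 to start bonding to C9 first, with H6 still away from N4. Only then would N4 pull H6 off C6, and that should give a path in two stages.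

Now follow the path. The level is B3LYP-D3(BJ)/def2-SVP in the gas phase and the energies are given in electronic energy, unless something else is named; a barrier is counted from the minimum at the reactant end of the path. By bond order is meant the Wiberg bond order in the IAO basis, by charge the IAO charge. Take the three bonds C1-C9, N4-H6 and C6-H6: 49% into the stretch of the path in which the bonds change, the electronic energy at B3LYP-D3(BJ)/def2-SVP in the gas phase stands at 64.2 kcal/mol above the minimum at the reactant end of the path; C1-C9 is 1.87 Å long (bond order 0.51), N4-H6 is 1.70 Å long (0.18), C6-H6 is 1.16 Å long (0.74).

Where does the transition state lie? The transition state comes at 57% of the stretch of the path in which the bonds change. For its position, the blind forecast that the transition state would be late does not hold: the three forming and breaking bonds have made 45% of their change in bond order at the transition state, on average: by that measure (under 40% early, over 60% late) it is central; where it lies on the way, in per cent of the stretch, is another measure.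

How high is that transition state? The calculation gives a barrier in electronic energy above the minimum at the reactant end of the path at ωB97M-V/def2-TZVP//B3LYP-D3(BJ)/def2-SVP in the gas phase that comes to 67.1 kcal/mol. Beside it stands a barrier in electronic energy above the minimum at the reactant end of the path at B3LYP-D3(BJ)/def2-SVP in the gas phase that comes to 65.7 kcal/mol. The blind forecast of 40.0 kcal/mol for the barrier in electronic energy above the minimum at the reactant end of the path at B3LYP-D3(BJ)/def2-SVP in the gas phase was 25.7 kcal/mol too low.

Do the bonds change together or one after the other? C1-C9 is half changed at 47% of the stretch of the path in which the bonds change, and C6-H6 is half changed at 63% of that stretch. The blind forecast that C1-C9 would change before C6-H6 along the path holds: along the path C1-C9 changes before C6-H6. As for the shape of the path, the forecast that the path would run in two stages does not hold: along the path the bonds change in one stage.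

Now look at N4-H6 once more, with C1-C9 and C6-H6: 98% into the stretch of the path in which the bonds change, the electronic energy at B3LYP-D3(BJ)/def2-SVP in the gas phase stands at 29.4 kcal/mol above the minimum at the reactant end of the path; C1-C9 is 1.64 Å long (bond order 0.92), N4-H6 is 1.04 Å long (0.86), C6-H6 is 1.93 Å long (0.05). At 98% of that stretch the path is not yet at its end: the energy there lies 16.7 kcal/mol above the minimum at the product end of the path. The whole step has a reaction energy in electronic energy between the minima at the two ends of the path at B3LYP-D3(BJ)/def2-SVP in the gas phase that comes to 12.7 kcal/mol.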